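Bonds to make and to change in `N#Cc1cccc(-[c:5]2[n:1][n:8][cH:3][n:2][n:4]2)c1.C[C:10]#[CH:7]>>C[C:10]1=[CH:7][C@@H:3]2[N:8]=[N:1][C@@:5]1(c1cccc(C#N)c1)[N:4]=[N:2]2`: C5-C10 and C3-C7 are the two new ones, each joining a ring carbon of the azine to a carbon of the alkyne. The step drawn here, read from left to right, is a Diels-Alder reaction of an azine with an alkyne.

On the left stand two molecules. The azine is a tetrazine, a six-membered ring of four nitrogens and two carbons, with the nitrogens in two adjacent pairs. The alkyne is propyne. C5 carries a phenyl ring with a cyano group in the meta position, and it bonds to C10, the alkyne carbon with the methyl group. C3 carries a hydrogen, and it bonds to C7, the alkyne carbon with the terminal hydrogen.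

On the right stands one molecule, a bridged bicycle with C3 and C5 as its bridgeheads, each drawn as a saturated carbon with a defined configuration. Three two-atom bridges link them: C7 and C10, N8 and N1, N2 and N4. No drawn bond breaks outright. C10-C7, a triple bond in the alkyne, is a double bond in the product. N1-N8 rises to a double bond, and N4-N2 rises to a double bond. C5-N1, C5-N4, N2-C3 and N8-C3 each drop to a single bond.

For both reaction energies the reactant side's energy is taken off the product side's: a difference between the separate, relaxed molecules of the two sides; throughout this class two molecules become one; the geometries, the harmonic frequencies and the energies all come from one level, B3LYP-D3(BJ)/def2-SVP in the gas phase. The correction of this step is +3.3 kcal/mol: its reaction energy is -36.1 kcal/mol in electronic energy and -32.8 kcal/mol with zero-point energy. Every vibration keeps some energy even at absolute zero, its zero-point energy, and the correction is the change of that energy; two molecules end as one, so free motion has turned into further vibrations, and the product side holds more zero-point energy. Across all classes, over 30,156 computed steps in which two molecules become one (none larger than 28 non-hydrogen atoms), the middle one of the corrections is +4.5 kcal/mol; four in five stay between +3.4 kcal/mol and +5.6 kcal/mol; for a similar step of a class not counted here the rule by the count of molecules says: add 4.5 kcal/mol to its electronic reaction energy; margin 1.1 kcal/mol. That margin comes from the classes counted, most of them cycloadditions, and holds less often outside them. Within the class, over 182 counted steps, the correction has its median at +3.5 kcal/mol; +3.0 kcal/mol to +3.9 kcal/mol holds four of five; the step told here stands inside that range. To estimate the reaction energy with zero-point energy of a further step of this class, add 3.5 kcal/mol to its electronic reaction energy and allow a margin of 0.5 kcal/mol (how far that range reaches from its median: at least four in five of the counted steps stay within that margin); such a margin covers the correction alone and says nothing of how accurate either reaction energy is. This step by the count of molecules: -31.6 kcal/mol, against -32.8 kcal/mol from the calculation, a gap of 1.2 kcal/mol, outside the count's margin of 1.1 kcal/mol. By the class's median, -36.1 kcal/mol plus 3.5 kcal/mol, the estimate for this step is -32.6 kcal/mol: a gap of 0.2 kcal/mol to the computed -32.8 kcal/mol, inside the class's margin of 0.5 kcal/mol; on this step the class's rule is the closer of the two.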